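The forecaster could see the structures, the bonds that change, the level and the medium, and it could see no number of the calculation. The reaction as drawn is `O=[c:1]1[o:3][c:7](-c2ccc(-c3cc(F)cc(F)c3)s2)[n:8][s:4]1>>O=[C:1]=[O:3].Fc1cc(F)cc(-c2ccc([C:7]#[N+:8][S-:4])s2)c1`. The step drawn here, read from left to right, is a loss of carbon dioxide from a 1,3,4-oxathiazol-2-one to a nitrile sulfide.

The reactant holds a five-membered ring. Going round it, C1 is bonded to O3, O3 to C7, C7 to N8, N8 to S4 and S4 back to C1. C1 also carries a doubly bonded oxygen outside the ring. C7 carries a thiophene, and the thiophene in turn bears a difluorophenyl group. Two ring bonds break, C7-O3 and S4-C1, which sets free carbon dioxide and leaves the nitrile sulfide on the thiophene.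

How far should each bond stretch at the saddle point? The forecaster reasoned that a carbon-sulfur bond was long and weak. The forecaster argued that C1 was already heading toward linear carbon dioxide, and that sulfur would tolerate the developing negative charge. The forecaster expected S4-C1 to be the more stretched of the two. C7-O3 should be the shorter and stronger bond, and it should stay moderately stretched at the saddle point. The forecaster reasoned that C7 had to become a nitrile carbon, and that this bond would lag.

How high should the barrier be? The thiophene on C7 should conjugate with the nascent carbon-nitrogen triple bond, and that conjugation should lower the barrier. The forecaster assumed that the release of carbon dioxide would give a limited driving force. The forecaster concluded that the barrier would be of the kind met in steps that need heating.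

What should the saddle point look like as a whole? The forecaster pictured one bond largely broken and the other partly broken. The forecaster concluded that the transition state would be central.

How high is the climb in the calculation? What follows is electronic energy at ωB97M-V/def2-TZVP on geometries from B3LYP-D3(BJ)/def2-SVP in the gas phase wherever nothing else is named, with each barrier counted from the minimum at the reactant end of the path. Keeping the structures of the saddle point and of the minima on both sides as B3LYP-D3(BJ)/def2-SVP gave them, the barrier in electronic energy above the minimum at the reactant end of the path in the gas phase is 34.2 kcal/mol at B3LYP-D3(BJ)/def2-SVP, 40.4 kcal/mol at PBE0-D3(BJ)/def2-SVP, 41.3 kcal/mol at ωB97X-D/def2-SVP, 41.8 kcal/mol at ωB97X-D/def2-TZVP and 42.6 kcal/mol at ωB97M-V/def2-TZVP. The blind forecast of 33.0 kcal/mol for the barrier in electronic energy above the minimum at the reactant end of the path at ωB97M-V/def2-TZVP//B3LYP-D3(BJ)/def2-SVP in the gas phase came out 9.6 kcal/mol too low. Beyond the saddle point comes an 18.2 kcal/mol reaction energy in electronic energy between the minima at the two ends of the path at ωB97M-V/def2-TZVP//B3LYP-D3(BJ)/def2-SVP in the gas phase.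

What does a continuum around the molecule do to the barrier? Going from the gas phase to a conductor-like polarizable continuum model of acetonitrile at B3LYP-D3(BJ)/def2-SVP, in electronic energy, moves the barrier, counted from the reactant at its lowest located minimum, by 0.9 kcal/mol, which counts as about the same. Going from the gas phase to a conductor-like polarizable continuum model of toluene at B3LYP-D3(BJ)/def2-SVP, in electronic energy, moves the barrier, counted from the reactant at its lowest located minimum, by 0.4 kcal/mol, which counts as about the same.

Now the two ring bonds that break. On the carbon-oxygen side, the optimised structures have C7-O3 measuring 1.37 Å at the reactant end of the path and C7-O3 measuring 2.04 Å at the transition state. The forecast of 1.95 Å for C7-O3 came out 0.09 Å too short, which counts as a hit.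

The carbon-sulfur bond of the ring enters with S4-C1 measuring 1.79 Å at the reactant end of the path and reaches S4-C1 measuring 2.21 Å at the transition state. The forecast of 2.45 Å for S4-C1 came out 0.24 Å too long.

How far have the bonds come at the saddle point? The bond orders are of Wiberg's kind, in the IAO basis and the charges are IAO charges, at B3LYP-D3(BJ)/def2-SVP. The carbon that leaves as carbon dioxide shows a charge of 0.37 e on C1 at the reactant end of the path against a charge of 0.52 e on C1 at the transition state. Its partner in the ring shows a charge of -0.30 e on O3 at the reactant end of the path against a charge of -0.43 e on O3 at the transition state. The bond order of C7-O3 at the transition state, 0.27, is smaller than that of S4-C1, 0.52. Elsewhere in the ring the saddle point has C7-N8 with a bond order of 2.18 at the transition state and C1-O3 with a bond order of 1.55. C7-O3 stands at 73% of its change in bond order, and S4-C1 stands at 50% of its change in bond order. The forecast that S4-C1 would be the more stretched and that C7-O3 would lag does not hold: C7-O3 leads. The two breaking bonds have made 62% of their change in bond order on average. The blind forecast that the transition state would be central does not hold: the transition state is late.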